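Start at the reactant end of the path, and trust only what is drawn: `C1CO[B:5]([CH2:8][C:6]#[CH:1])O1.COC[CH:3]=[O:7]>>COC[C@@H:3]([CH:1]=[C:6]=[CH2:8])[O:7][B:5]1OCCO1`. The step drawn here, read from left to right, is a propargylboration of an aldehyde, in which the far end of the triple bond takes the carbonyl carbon over a ring of six.

Take the atoms one at a time. On the left, B5 belongs to a ring of five atoms, which it shares with two oxygens and two carbons, and it carries C8 as a methylene group. C8 is joined to C6, and C6 is tied to C1 by a triple bond; C1 bears one hydrogen. In the second partner, C3 is doubly bonded to O7 and carries a hydrogen and a methoxymethyl group.

Now the right-hand side. C1-C3 is a new bond, B5-O7 is a new bond, and C8-B5 breaks: two bonds form and one breaks. As drawn, C6-C8 rises to a double bond, O7-C3 drops to a single bond, and C1-C6 stands as a double bond. Boron has passed from carbon to oxygen, and the aldehyde carbon has been joined to the other end of the three-carbon chain. B5, O7, C3, C1, C6 and C8 are the six atoms of the ring. The drawing gives neither a cost nor an order of events.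

Those call for terms that are fixed in advance: here the level is B3LYP-D3(BJ)/def2-SVP in the gas phase, energies are told in electronic energy and a barrier is measured from the complex of the two partners, save where something else is named. Likewise, by bond order is meant the Wiberg bond order in the IAO basis.

Where do C1-C3, B5-O7 and C8-B5 stand at the opening of the stretch? 1% of the way along the stretch of the path in which the bonds change, the electronic energy at B3LYP-D3(BJ)/def2-SVP in the gas phase lies 3.0 kcal/mol above the complex of the two partners; C1-C3 measures 2.98 Å (bond order 0.02), B5-O7 measures 2.23 Å (0.16), C8-B5 measures 1.59 Å (0.92).

Now the saddle point. Where does it lie? The transition state lies at 57% of the stretch of the path in which the bonds change.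

How much of the change in bond order has been made there? The three forming and breaking bonds have made 39% of their change in bond order at the transition state, on average: by that measure (under 40% early, over 60% late) it is early; where it lies on the way, in per cent of the stretch, is another measure.

And how high does that saddle point stand? The calculation gives a barrier of 9.2 kcal/mol above the complex of the two partners, in electronic energy at B3LYP-D3(BJ)/def2-SVP in the gas phase. A second calculation on the step comes to a barrier of 11.3 kcal/mol above the complex of the two partners, in electronic energy at ωB97M-V/def2-TZVP//B3LYP-D3(BJ)/def2-SVP in the gas phase.

The path runs in one stage. Do B5-O7 and C8-B5 change together, or one after the other? Along the path C8-B5 lags behind B5-O7.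

Where does each of the two reach the middle of its change? B5-O7 reaches half of its change at 42% of the stretch of the path in which the bonds change, and C8-B5 reaches half of its change at 70% of that stretch.

At the saddle point, which stands further along, B5-O7 or C1-C3? At the transition state, B5-O7 is further along than C1-C3.

Turn to the other edge of the stretch. What remains of C8-B5 there, and how short has C1-C3 become? 99% of the way along the stretch of the path in which the bonds change, the electronic energy at B3LYP-D3(BJ)/def2-SVP in the gas phase lies 21.1 kcal/mol below the complex of the two partners; C1-C3 measures 1.53 Å (bond order 0.94), B5-O7 measures 1.36 Å (1.09), C8-B5 measures 2.42 Å (0.10).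

At 99% of that stretch the path is not yet at its end: the energy there lies 16.2 kcal/mol above the minimum at the product end of the path. The step as a whole has a -37.3 kcal/mol reaction energy between the minima at the two ends of the path, in electronic energy at B3LYP-D3(BJ)/def2-SVP in the gas phase.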